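The reaction as drawn, `[N-:8]=[N+:5]=[O:3].C[Si](C)(C)O[CH:9]=[CH2:7]>>C[Si](C)(C)O[C@@H:9]1[O:3][N:5]=[N:8][CH2:7]1`, asks for two new bonds, O3-C9 and N8-C7, and for no bond to be broken outright. The step drawn here, read from left to right, is a 1,3-dipolar cycloaddition of nitrous oxide to an alkene. The left side holds two molecules. One of them, `[N-:8]=[N+:5]=[O:3]`, is a chain of three atoms, O3, N5 and N8, drawn with a double bond on each side of N5, a formal positive charge on N5 and a formal negative charge on N8. The other, `[CH2:7]=[CH:9]O[Si](C)(C)C`, carries a trimethylsilyl group on an oxygen atom; that oxygen is attached to C9, which bears one hydrogen and is double-bonded to C7, a methylene end. The right side holds one molecule, `C[Si](C)(C)O[C@H:9]1[CH2:7][N:8]=[N:5][O:3]1`, with no formal charges. Its five-membered ring runs from O3 through N5, N8, C7 and C9 back to O3, with a double bond between N5 and N8. O3-N5 drops to a single bond. C9-C7 drops to a single bond as well. In the ring, C9 carries two oxygen atoms, O3 and the oxygen of the trimethylsilyl group, along with its hydrogen, and it is drawn as a stereocentre. C7 carries two hydrogens and is now bonded to N8. A reaction energy is the difference between the separate, relaxed molecules of the two sides; all energies are electronic energies in the gas phase; the geometries come from B3LYP-D3(BJ)/def2-SVP and stay the same at both levels. From B3LYP-D3(BJ)/def2-SVP to B3LYP-D3(BJ)/def2-TZVP this step's reaction energy goes from -12.5 kcal/mol to -8.7 kcal/mol; that is a shift of +3.8 kcal/mol. Among the 152 steps counted for this class, the same change of level shifts the reaction energy by +4.0 kcal/mol in the median, by +3.4 kcal/mol to +4.7 kcal/mol in eight of ten; this step is among those counted and lies inside that span. For a further step in this class, its reaction energy at B3LYP-D3(BJ)/def2-SVP plus 4.0 kcal/mol stands for the one at B3LYP-D3(BJ)/def2-TZVP; 0.7 kcal/mol is the margin (how far that span reaches from its median); it is the shift's spread that the margin measures: how near either level comes to the true value is another matter. Worked on this step, -12.5 kcal/mol plus 4.0 kcal/mol makes -8.5 kcal/mol, against -8.7 kcal/mol at B3LYP-D3(BJ)/def2-TZVP; the difference, 0.2 kcal/mol, is inside the margin.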